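`[CH:8]#[N+:3][O-:5].CCC[C:1]#[N:2]`

Let us write on the board what has to be made. C8-N2 is a new bond and O5-C1 is a new bond, and these are the two bonds that form. Nothing is drawn as cut right through. We also keep N3-O5, C8-N3 and N2-C1 in view. Here is the reaction as we draw it: `[CH:8]#[N+:3][O-:5].CCC[C:1]#[N:2]>>CCC[c:1]1[o:5][n:3][cH:8][n:2]1`.

The step drawn here, read from left to right, is a 1,3-dipolar cycloaddition of a nitrile oxide to a cyano group.

Let us read the left side slowly. In `[CH:8]#[N+:3][O-:5]` the atoms run in a chain, C8, N3, O5. C8 carries a hydrogen and is joined to N3 by a triple bond, N3 bears a positive formal charge and O5 a negative one. In `CCC[C:1]#[N:2]` a propyl chain stands on C1, and C1 is joined to N2 by a triple bond. Now the right side. `CCC[c:1]1[n:2][cH:8][n:3][o:5]1` is a ring of five atoms, and we can walk round it: C1, O5, N3, C8, N2 and back to C1. The propyl chain stays on C1, the hydrogen stays on C8, O5 stays bonded to N3, and both formal charges are gone. So the two outer atoms of the chain each find a partner in the cyano group: C8 takes N2, and O5 takes C1.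

We need two conventions for the walk along the path. By bond order is meant the Wiberg bond order in the IAO basis, by charge the IAO charge. Here the level is B3LYP-D3(BJ)/def2-SVP in the gas phase, energies are told in electronic energy and a barrier is measured from the complex of the two partners, save where something else is named.

Our eyes go to two pairs of atoms, C8 with N2 and O5 with C1. At 2% of the stretch of the path in which the bonds change, the electronic energy at B3LYP-D3(BJ)/def2-SVP in the gas phase is 11.8 kcal/mol above the complex of the two partners, with C8-N2 at 2.35 Å (bond order 0.08), O5-C1 at 2.52 Å (0.06).

Where on this stretch does the transition state lie? The transition state is reached at 28% of the stretch of the path in which the bonds change. And how high is it? The climb comes out as a barrier of 18.4 kcal/mol above the complex of the two partners, in electronic energy at B3LYP-D3(BJ)/def2-SVP in the gas phase. Right beside it we write a barrier of 20.5 kcal/mol above the complex of the two partners, in electronic energy at ωB97M-V/def2-TZVP//B3LYP-D3(BJ)/def2-SVP in the gas phase.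

How far have the two forming bonds come at that point, taken as a pair? At the transition state the two forming bonds stand, on average, at 22% of their change in bond order; under 40% counts as early and over 60% as late, so it is early; the per cent of the stretch measures something else, the place on the way.

Do C8-N2 and O5-C1 change in step, or one after the other? Along the path O5-C1 lags behind C8-N2. C8-N2 is half changed at 43% of the stretch of the path in which the bonds change, and O5-C1 is half changed at 65% of that stretch. The path has a single stage.

We look once more at C8 with N2 and at O5 with C1. At 75% of the stretch of the path in which the bonds change, the electronic energy at B3LYP-D3(BJ)/def2-SVP in the gas phase is 15.5 kcal/mol below the complex of the two partners, with C8-N2 at 1.42 Å (bond order 1.09), O5-C1 at 1.82 Å (0.71). At 75% of that stretch the path is not yet at its end: the energy there lies 33.5 kcal/mol above the minimum at the product end of the path. The calculation gives a reaction energy of -49.0 kcal/mol between the minima at the two ends of the path, in electronic energy at B3LYP-D3(BJ)/def2-SVP in the gas phase.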